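`C[B:3](c1cccc(Cl)c1)[CH2:6][C:5]#[N:7]`

I start with what is drawn. B3 carries a methyl group, a chlorophenyl ring and the methylene carbon C6. C6 is joined to C5, and C5 is triple-bonded to N7, the end of the cyano group. The reaction as drawn is `C[B:3](c1cccc(Cl)c1)[CH2:6][C:5]#[N:7]>>C[B:3](c1cccc(Cl)c1)[N:7]=[C:5]=[CH2:6]`.

I read across the arrow. B3-N7 forms. B3-C6 breaks. C6-C5 rises to a double bond. The right side shows cumulated double bonds running from C6 through C5 to N7.

As drawn, from left to right, this step is a 1,3 shift of boron from carbon to nitrogen in alpha-boryl nitriles.

Which way should the energy go? The forecaster pictured an empty p orbital on boron. It expected the nitrogen lone pair to donate into that orbital in the product. The forecaster judged a boron-nitrogen bond stronger than a boron-carbon bond. The forecaster reasoned that losing the triple bond would cost energy. It concluded that these effects would nearly cancel, and it expected the boron-nitrogen side to tip the balance toward the product.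

Now the climb. The forecaster pictured the linear cyano group bending toward boron. It reasoned that the boron-carbon bond would stretch during that bend. The forecaster expected the empty orbital to engage the nitrogen lone pair early and keep the climb in check. It expected the bending of the nitrile to add to the climb.

I need a number now. The setting, unless another is named: electronic energy, ωB97M-V/def2-TZVP//B3LYP-D3(BJ)/def2-SVP, the gas phase, with a barrier measured from the reactant at its lowest located minimum. For this saddle point the calculation gives a barrier that comes to 26.4 kcal/mol in electronic energy above the reactant at its lowest located minimum at ωB97M-V/def2-TZVP//B3LYP-D3(BJ)/def2-SVP in the gas phase.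

The blind forecast of 17.0 kcal/mol for the barrier in electronic energy above the reactant at its lowest located minimum at ωB97M-V/def2-TZVP//B3LYP-D3(BJ)/def2-SVP in the gas phase turned out 9.4 kcal/mol too low.

I keep the structures and change the method. Level after level on the same structures (the saddle point and the minima on both sides, from B3LYP-D3(BJ)/def2-SVP), the barrier in electronic energy above the reactant at its lowest located minimum in the gas phase reads 27.0 kcal/mol at B3LYP-D3(BJ)/def2-SVP, 27.4 kcal/mol at B3LYP-D3(BJ)/6-31G(d), 23.4 kcal/mol at PBE0-D3(BJ)/def2-SVP, 28.5 kcal/mol at ωB97X-D/6-311+G(d,p) and 26.4 kcal/mol at ωB97M-V/def2-TZVP.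

I take the shifts one at a time. Going from B3LYP-D3(BJ)/def2-SVP to B3LYP-D3(BJ)/6-31G(d)//B3LYP-D3(BJ)/def2-SVP, in electronic energy in the gas phase, moves the barrier, counted from the reactant at its lowest located minimum, by 0.4 kcal/mol: the two values count as about the same. On to the next method. Going from B3LYP-D3(BJ)/def2-SVP to PBE0-D3(BJ)/def2-SVP//B3LYP-D3(BJ)/def2-SVP, in electronic energy in the gas phase, lowers the barrier, counted from the reactant at its lowest located minimum, by 3.6 kcal/mol. One remains. Going from B3LYP-D3(BJ)/def2-SVP to ωB97X-D/6-311+G(d,p)//B3LYP-D3(BJ)/def2-SVP, in electronic energy in the gas phase, raises the barrier, counted from the reactant at its lowest located minimum, by 1.5 kcal/mol.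

Now I go to where the step leads. The path closes with a reaction energy that comes to -0.8 kcal/mol in electronic energy between the minima at the two ends of the path at ωB97M-V/def2-TZVP//B3LYP-D3(BJ)/def2-SVP in the gas phase. The two species give a reaction energy that comes to -0.8 kcal/mol in electronic energy between the reactant and the product, each at its lowest located minimum at ωB97M-V/def2-TZVP//B3LYP-D3(BJ)/def2-SVP in the gas phase. The geometry method returns a reaction energy that comes to -7.8 kcal/mol in electronic energy between the minima at the two ends of the path at B3LYP-D3(BJ)/def2-SVP in the gas phase.

The blind forecast of -5.0 kcal/mol for the reaction energy in electronic energy between the reactant and the product, each at its lowest located minimum at ωB97M-V/def2-TZVP//B3LYP-D3(BJ)/def2-SVP in the gas phase turned out 4.2 kcal/mol too low.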